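For the step `CC(=O)OCc1c[c:5]2c(cc1F)[c:1]([C:8](=[O:2])[O-:10])[n:4][o:3]2>>CC(=O)OCc1c[c:5]([O-:3])c([C:1]#[N:4])cc1F.[C:8](=[O:2])=[O:10]`, how high is the barrier, and which numbers does it take under each starting point and level of theory in the calculation?

Two bonds break, C8-C1 and N4-O3, and none forms. C8 departs with O2 and O10 as carbon dioxide, and O10-C8 rises to a double bond, so O10 gives up the formal negative charge that it carries on the left. C1-N4 rises to a triple bond, the cyano group of the product. O3 stays on C5 and bears the formal negative charge on the right. The reactant holds a five-membered ring fused to a benzene ring, and that ring opens. The fluorine and the ester group are drawn alike on both sides. One anion stands on the left; an anion and a neutral molecule stand on the right.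

The step drawn here, read from left to right, is a Kemp decarboxylation, in which a 1,2-benzisoxazole-3-carboxylate loses carbon dioxide as the N-O bond breaks, drawn as one step.

Three things are open. How high does the saddle point stand? From which structure is the count made? How far does the number move when the level changes on the same geometries?

A convention comes before any number: unless the sentence names something else, read every energy as electronic energy at ωB97M-V/def2-TZVP on geometries from B3LYP-D3(BJ)/ma-def2-SVP (with p functions on hydrogen) in a conductor-like polarizable continuum model of acetonitrile and every barrier as measured from the reactant at its lowest located minimum; the geometries were optimised in that medium too. On that footing the calculation finds a 29.2 kcal/mol barrier in electronic energy above the reactant at its lowest located minimum at ωB97M-V/def2-TZVP//B3LYP-D3(BJ)/ma-def2-SVP (with p functions on hydrogen) in a conductor-like polarizable continuum model of acetonitrile.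

The left side holds one species, so the question of the starting point concerns its minima. The path begins at a minimum of its own, and the count from there is a 28.9 kcal/mol barrier in electronic energy above the minimum at the reactant end of the path at ωB97M-V/def2-TZVP//B3LYP-D3(BJ)/ma-def2-SVP (with p functions on hydrogen) in a conductor-like polarizable continuum model of acetonitrile.

Next comes the level of theory, with the geometries kept. Level after level on the same structures (the saddle point and the minima on both sides, from B3LYP-D3(BJ)/ma-def2-SVP (with p functions on hydrogen)), the barrier in electronic energy above the reactant at its lowest located minimum in a conductor-like polarizable continuum model of acetonitrile reads 21.3 kcal/mol at B3LYP-D3(BJ)/ma-def2-SVP (with p functions on hydrogen), 18.6 kcal/mol at B3LYP-D3(BJ)/def2-TZVP, 30.1 kcal/mol at M06-2X/def2-TZVP, 27.8 kcal/mol at ωB97X-D/def2-TZVP and 29.2 kcal/mol at ωB97M-V/def2-TZVP.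

Where does the step lead once both bonds have gone? The step has a reaction energy of -24.0 kcal/mol in electronic energy between the minima at the two ends of the path at ωB97M-V/def2-TZVP//B3LYP-D3(BJ)/ma-def2-SVP (with p functions on hydrogen) in a conductor-like polarizable continuum model of acetonitrile. The path also has a reaction energy of -23.0 kcal/mol in electronic energy between the minima at the two ends of the path at B3LYP-D3(BJ)/ma-def2-SVP (with p functions on hydrogen) in a conductor-like polarizable continuum model of acetonitrile.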